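`[CH2:3]=[N+:5]=[N-:9].CS[C:2](C)=[CH2:7]`

Bonds to make and change, by label: C3-C2 forms, joining the diazo carbon to the alkene carbon that holds both substituents; N9-C7 forms, joining the terminal nitrogen to the methylene end of the alkene; C3-N5 drops to a single bond and C2-C7 drops to a single bond, all in the same step. N5-N9 is drawn as a double bond on both sides of the arrow.

Now the molecules. One reactant is diazomethane, `[CH2:3]=[N+:5]=[N-:9]`: a chain of three heavy atoms. C3 at one end carries two hydrogens and no other group, N5 in the middle has the formal plus charge, and N9 at the other end has the formal minus charge and carries nothing.

The other reactant is the alkene `CS[C:2](C)=[CH2:7]`. C7 is a terminal methylene with two hydrogens. C2 has no hydrogen at all: it carries a methyl group and a methylthio group, with the sulfur bonded directly to C2. Both substituents therefore sit on the same alkene carbon.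

The product is `CS[C@:2]1(C)[CH2:3][N:5]=[N:9][CH2:7]1`, a five-membered ring that runs C2, C3, N5, N9, C7 and back to C2. No atom leaves and no hydrogen moves, so the ring compound holds every atom of the two reactants. The formal charges of the diazo unit are gone in the drawing, and the two adjacent ring nitrogens are neutral. C3 and C7 are now ring methylene groups, each with its two hydrogens, each bonded to one nitrogen, and C2 stands between them. The methyl and methylthio groups both end up on C2, outside the ring, which makes C2 a ring carbon with four single bonds and no hydrogen.

55 reactions that we have computed ourselves make up a card of this reaction's class: each, as drawn, a 1,3-dipolar cycloaddition of a diazo compound to an alkene, each with a path that joins its two ends; all of them are computed here along the path that bonds the substituted carbon of the alkene to the carbon end of the dipole, pair a diazo compound with a 1,1-disubstituted alkene, and vary in the group on the diazo carbon and in the second group on the carbon that bears a methyl group. Energies are electronic energies at ωB97M-V/def2-TZVP//B3LYP-D3(BJ)/def2-SVP in the gas phase; a barrier counts from the separated molecules. On the card the middle eight tenths of the barriers run from 13.5 kcal/mol to 24.3 kcal/mol, around a median of 18.8 kcal/mol. The card's test on itself: each member is left out in turn and given the median of the others; the mean absolute error is 3.3 kcal/mol, and 47% of the estimates lie within two kcal/mol. Made without this reaction, the estimate is 19.0 kcal/mol. Its calculated barrier is 18.0 kcal/mol. That lies inside the span of the card's middle eight tenths. The estimate missed by 1.0 kcal/mol, too high; that is smaller than the card's mean error of 3.3 kcal/mol. At the saddle point, for C3-C2 eight of ten of the card's reactions have 2.23 Å to 2.31 Å, the card estimates 2.27 Å, and the calculation gives 2.23 Å; for N9-C7 eight of ten of the card's reactions have 2.04 Å to 2.27 Å, the card estimates 2.12 Å, and the calculation gives 2.25 Å. By how far its bonds have changed, this is an early transition state.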